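`C[C@H]1C[C@:8]2(C)[N:2]=[CH:1][C@H:7]1[N:4]=[N:5]2>>C[C@H]1C[C:8](C)=[N:2][CH:1]=[CH:7]1.[N:4]#[N:5]`

`CC(=O)O[C@@H]1C[C@@:8]2(C)[N:2]=[CH:1][C@@H:7]1[N:4]=[N:5]2>>CC(=O)O[C@@H]1C[C:8](C)=[N:2][CH:1]=[CH:7]1.[N:4]#[N:5]`

Taken from left to right as drawn, each of the two reactions is a retro-Diels-Alder loss of dinitrogen from the bridged adduct of an azine and an alkene or allene.

Same in both: the core. The left-hand side of the methyl member and of the acetoxy member is a single bicyclic molecule with bridgeheads C7 and C8, joined by three two-atom bridges. One bridge is N2 and C1, linked by a double bond. One is N4 and N5, also linked by a double bond. The third is a two-carbon bridge whose methylene end sits on C8. C8 also bears a methyl group of its own in both members, and that group is not the one that varies.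

The right-hand side is two molecules: dinitrogen, from N4 and N5, and a six-membered ring holding C8, N2, C1, C7 and the two bridge carbons.

Bonds: C8-N5 breaks, and N4-C7 breaks. C8-N2 rises to a double bond, C1-C7 rises to a double bond, and N5-N4 rises to a triple bond. C1-N2 drops to a single bond.

The changed group sits on the bridge carbon bonded to C7: methyl in the methyl member, acetoxy, attached through its oxygen, in the acetoxy member. On both sides it is next to C7, on a carbon that is itself neither bridgehead nor reacting atom, and one methylene away from C8.

One definition serves both members: right-hand side less left-hand side, taken between the separate, relaxed molecules of the two sides; reactants and products keep the structures optimised at B3LYP-D3(BJ)/def2-SVP, where their harmonic frequencies are computed as well; the level B3LYP-D3(BJ)/def2-SVP and the gas phase are common to the four reaction energies; which member has the lower, that is the more negative, reaction energy is said only for differences above 1.0 kcal/mol; a molecule's zero-point-corrected energy takes in, beside the electronic energy, the energy that its harmonic vibrations keep at absolute zero.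

The methyl member has a reaction energy of -31.9 kcal/mol in electronic energy, the acetoxy member one of -33.1 kcal/mol; the difference comes to 1.2 kcal/mol, and the lower value belongs to the acetoxy member.

In the zero-point-corrected energy the methyl member shows a reaction energy of -35.9 kcal/mol, the acetoxy member one of -37.1 kcal/mol, so that the acetoxy member lies 1.2 kcal/mol lower.

Subtracting the methyl member's reaction energy from the acetoxy member's gives the energy of a formal exchange: the acetoxy member's reaction forwards, the methyl member's backwards.

From electronic energy to the zero-point-corrected energy, -4.0 kcal/mol is the shift of the methyl member's reaction energy and -4.0 kcal/mol that of the acetoxy member's: the difference stays at -1.2 kcal/mol, the same to the tenth.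

For 416 counted pairs from 385 reactions of the class, the median sizes are 4.1 kcal/mol for the shift of a reaction energy and 0.1 kcal/mol for the change of a difference; in eight pairs out of ten the change stays at 0.2 kcal/mol or less; a lower member is named in electronic energy in 191 pairs; in the zero-point-corrected energy that member stays lower in 183, gives way in none, and the call is too close in 8; this pair was itself counted for the class.

For a pair of the class that was not counted, take the difference as it stands in electronic energy and use that value in the zero-point-corrected energy: eight pairs out of ten stay within 0.2 kcal/mol; in 183 of the 191 ranked pairs the lower member stays the same; a difference changes by 0.1 kcal/mol in the median, a reaction energy on its own shifts by 4.1 kcal/mol: at least twice as much; the 0.2 kcal/mol reflects how the differences scatter, not how accurate the harmonic treatment is.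

The rule holds exactly here: the difference is the same to the tenth at both settings; and the acetoxy member keeps the lower reaction energy from electronic energy to the zero-point-corrected energy.

How often such an estimate holds was counted on some computed cases of the class; for further cases it may hold less often.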